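`C[CH:4]([CH3:5])[S@:6](c1ccc(OC(F)(F)F)cc1)=[O:9]>>C[CH:4]=[CH2:5].FC(F)(F)Oc1ccc([S:6][OH:9])cc1`

`COc1ccc([S@@:6](=[O:9])[CH:4](C)[CH3:5])cc1>>COc1ccc([S:6][OH:9])cc1.C[CH:4]=[CH2:5]`

The two reactions shown share their class: either one, taken from left to right as drawn, is a sulfoxide syn elimination.

The trifluoromethoxy member and the methoxy member both start from a single sulfoxide whose sulfur, S6, bears an oxygen, O9, a benzene ring and an isopropyl group. In that isopropyl group C4 is the carbon attached to S6, C5 is one of its two methyl carbons, and H5 is a hydrogen on C5. The right-hand side of each reaction holds propene, built from C4, C5 and the other methyl carbon, and a sulfur compound in which S6 is bonded to the ring and to O9, and O9 to H5. For both reactions alike, H5-O9 is the new bond, while H5-C5 and C4-S6 are lost. C4-C5 rises to a double bond. The sulfur-oxygen bond is drawn double on the left-hand side and single on the right-hand side.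

The one group that is changed is the ring substituent: trifluoromethoxy in the trifluoromethoxy member, methoxy in the methoxy member. On the left-hand side it stands on the ring carbon para to the one bearing S6. It is neither on an atom whose bonds change nor next to one, but further off, with the ring between its oxygen and S6. On the right-hand side it keeps that para position in the sulfur compound, and propene holds no part of it.

A difference of 1.0 kcal/mol or less is too close to call; above that, the lower reaction energy is the more negative or less positive one; the reaction energies compared come from the single level B3LYP-D3(BJ)/def2-SVP, for the gas phase; for both members the reaction energy is taken between the separate, relaxed molecules of the two sides, right-hand side less left-hand side; the four numbers rest on the structures optimised at B3LYP-D3(BJ)/def2-SVP, on which the harmonic frequencies are computed at the same level; the conditions behind a free energy are an ideal gas at 1 atm for each molecule, and 298.15 K; one molecule ends as two in both reactions: translation and rotation are gained at the cost of vibration, a gain of entropy that the free energy counts and the electronic energy does not.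

In electronic energy, 13.3 kcal/mol is computed as the reaction energy of the trifluoromethoxy member, 14.8 kcal/mol as that of the methoxy member; the two differ by 1.5 kcal/mol, with the trifluoromethoxy member the lower.

The trifluoromethoxy member has a reaction energy of -1.1 kcal/mol in free energy, the methoxy member one of -0.7 kcal/mol: a difference of 0.4 kcal/mol, too close to call.

The methoxy member's reaction energy less the trifluoromethoxy member's equals the energy of an exchange on paper, in which the methoxy member's reaction runs forwards and the trifluoromethoxy member's backwards.

Between electronic energy and free energy the shifts in reaction energy are -14.4 kcal/mol for the trifluoromethoxy member, -15.5 kcal/mol for the methoxy member: the difference goes from +1.5 kcal/mol to +0.4 kcal/mol, a change of 1.1 kcal/mol.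

From 69 reactions of this class 74 pairs were formed and counted: signs aside, the median is 15.5 kcal/mol for a reaction energy's shift and 0.8 kcal/mol for a difference's change, and 1.5 kcal/mol bounds the change in eight pairs out of ten; 47 pairs can be ranked in electronic energy, and in free energy the ranking is unchanged in 40, reversed in none and lost, as too close, in 7; this pair is part of that count.

For a pair of the class that was not counted, the difference in electronic energy serves as the estimate in free energy, to within 1.5 kcal/mol eight times out of ten; in 40 of the 47 ranked pairs the lower member stays the same; one reaction energy alone shifts by 15.5 kcal/mol in the median, at least double the 0.8 kcal/mol of a difference; whether the harmonic treatment is right in itself, these counts do not say.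

This pair: a change of 1.1 kcal/mol in the difference, within the 1.5 kcal/mol that covers eight pairs in ten; in electronic energy the lower reaction energy belongs to the trifluoromethoxy member; in free energy the call is too close.

How often such an estimate holds was counted on some computed cases of the class; for further cases it may hold less often.

A basis as small as def2-SVP describes oxidised sulfur poorly. B3LYP-D3(BJ)/def2-SVP puts the electronic reaction energies too low: on the same geometries ωB97M-V/def2-TZVP gives +19.5 kcal/mol for the trifluoromethoxy member and +21.1 kcal/mol for the methoxy member. In free energy that makes +5.1 kcal/mol for the trifluoromethoxy member and +5.6 kcal/mol for the methoxy member, which is uphill, not downhill.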